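`CC[N:1]=[N+:6]=[N-:3].COC(OC)[C:8]#[CH:5]`

Two bonds have to be made: N1-C5 and N3-C8. Nothing on the drawing breaks. N1-N6, N6-N3 and C5-C8 stay in place as connections. I write the step out to read it properly: `CC[N:1]=[N+:6]=[N-:3].COC(OC)[C:8]#[CH:5]>>CC[n:1]1[n:6][n:3][c:8](C(OC)OC)[cH:5]1`. The step drawn here, read from left to right, is a 1,3-dipolar cycloaddition of an azide to an alkyne.

I take the azide to begin with. N1 carries the ethyl group. N6 is the middle atom, with the formal plus charge. N3 is the end atom, with the formal minus charge. Now the alkyne. C5 carries the hydrogen. C8 carries the carbon with the two methoxy groups. C5-C8 is drawn as a triple bond. The labels fix the pairing: N1 goes to C5, N3 goes to C8. N6 gets no new partner. So the new ring reads N1, N6, N3, C8, C5 and back to N1, five atoms in all. The ethyl group stays on N1, and the carbon with the two methoxy groups stays on C8. That is my map of the atoms, and I commit to it.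

Now I need my yardsticks. The bond orders are of Wiberg's kind, in the IAO basis. What follows is electronic energy at B3LYP-D3(BJ)/def2-SVP in the gas phase, with each barrier counted from the complex of the two partners, wherever nothing else is named.

I look at the two gaps, N1 to C5 and N3 to C8. At 4% of the stretch of the path in which the bonds change, the electronic energy at B3LYP-D3(BJ)/def2-SVP in the gas phase is 12.4 kcal/mol above the complex of the two partners, with N1-C5 at 2.43 Å (bond order 0.09), N3-C8 at 2.51 Å (0.08).

Where does the transition state lie? The transition state lies at 30% of the stretch of the path in which the bonds change.

How high is it? The calculation gives a barrier of 17.6 kcal/mol at B3LYP-D3(BJ)/def2-SVP in the gas phase, in electronic energy, above the complex of the two partners. Beside it stands a barrier of 21.6 kcal/mol at ωB97M-V/def2-TZVP//B3LYP-D3(BJ)/def2-SVP in the gas phase, in electronic energy, above the complex of the two partners.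

How far have the forming bonds come at that saddle point? At the transition state the two forming bonds stand, on average, at 21% of their change in bond order; under 40% counts as early and over 60% as late, so it is early; the per cent of the stretch measures something else, the place on the way.

Which of the two, N1-C5 or N3-C8, has come further there? At the transition state, N1-C5 and N3-C8 are about equally far along.

That settles one place on the path. I want the whole stretch now. Do the two bonds change together, or one after the other? Along the path N1-C5 and N3-C8 change together. Along the path the bonds change in one stage.

Where does each bond reach the midpoint of its change? N1-C5 reaches half of its change at 54% of the stretch of the path in which the bonds change, and N3-C8 reaches half of its change at 55% of that stretch.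

I return to N1-C5 and N3-C8 and read them again. At 99% of the stretch of the path in which the bonds change, the electronic energy at B3LYP-D3(BJ)/def2-SVP in the gas phase is 54.3 kcal/mol below the complex of the two partners, with N1-C5 at 1.42 Å (bond order 1.21), N3-C8 at 1.40 Å (1.26). The point at 99% of that stretch is not the path's end: its energy stands 17.2 kcal/mol above the minimum at the product end of the path. The step carries a -71.5 kcal/mol reaction energy at B3LYP-D3(BJ)/def2-SVP in the gas phase, in electronic energy, between the minima at the two ends of the path.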